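To make and break in `C[S@@:2](=[O:8])[S:5][CH2:7]c1c(F)c(F)c(F)c(F)c1F>>C[S:2][OH:8].Fc1c(F)c(F)c([CH:7]=[S:5])c(F)c1F`: H7-O8 forms; H7-C7 and S5-S2 break. As drawn, from left to right, this step is a syn elimination of a thiosulfinate over five centres, giving a thiocarbonyl compound and a sulfenic acid. The left side is one molecule, the thiosulfinate. S2 is its stereocentre as drawn and has three partners: a methyl group, O8 through a double bond, and S5 through a single bond. O8 has S2 as its one neighbour. S5 links S2 to C7. C7 is a methylene carbon: it bears H7, one other hydrogen and an aryl ring with fluorine on all five free positions, so the ring has no hydrogen of its own. The reacting atoms form a ring of five atoms: O8, S2, S5, C7 and H7. H7 passes from C7 to O8. With S5-S2 gone, the right side is two separate molecules. One is the sulfenic acid: S2 has the methyl group and O8 as its two neighbours, S2-O8 drops to a single bond, and O8 now carries the former H7. S2 has no stereo mark on this side. The other is the thiocarbonyl compound: C7-S5 rises to a double bond, S5 is a terminal sulfur with C7 as its one partner, and C7 bears the remaining hydrogen and the fluorinated ring. Both levels are run on one set of geometries, from B3LYP-D3(BJ)/def2-SVP; by reaction energy is meant the difference between the separate, relaxed molecules of the two sides; the energies are electronic, in the gas phase. This step's reaction energy reads 21.1 kcal/mol at M06-2X/def2-TZVP and 23.5 kcal/mol at ωB97M-V/def2-TZVP; that is a shift of +2.4 kcal/mol. In this class, with 83 steps counted, the median shift is +1.5 kcal/mol and eight of ten fall between +0.9 kcal/mol and +2.0 kcal/mol; this step is among those counted and lies over that span. As to a further step of the class, add 1.5 kcal/mol to its reaction energy at M06-2X/def2-TZVP to estimate the one at ωB97M-V/def2-TZVP, give or take 0.6 kcal/mol, that span's farthest reach from its median; that margin is on the change of level alone. On this step: 21.1 kcal/mol plus 1.5 kcal/mol gives 22.6 kcal/mol, against 23.5 kcal/mol at ωB97M-V/def2-TZVP; the difference, 0.9 kcal/mol, is outside the margin.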